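`CO[C:4](=O)[CH-:5][N+:3](C)(C)[CH2:2]/[CH:8]=[CH:1]/CC#N`

Look first at what sits on the reacting atoms. C5 carries a hydrogen, the ester group through C4 and a formal negative charge, and it is bonded to N3. N3 bears a formal positive charge and two methyl groups, and it holds the allyl chain through C2. In that chain C2 is joined to C8, C8 is double-bonded to C1, and C1 carries a methylene that leads to the cyano group. Here is the step as drawn: `CO[C:4](=O)[CH-:5][N+:3](C)(C)[CH2:2]/[CH:8]=[CH:1]/CC#N>>CO[C:4](=O)[C@@H:5]([N:3](C)C)[C@@H:1](CC#N)[CH:8]=[CH2:2]`.

As drawn, from left to right, this step is a [2,3]-sigmatropic rearrangement of an allylic sulfonium or ammonium ylide.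

What must change? C1-C5 forms and C2-N3 breaks, C8-C2 rises to a double bond, and C1-C8 drops to a single bond.

So what would you guess from the structures alone? The forecaster reasoned that the ester group would lower the energy of the ylide and make C5 a weaker nucleophile. It reasoned that the barrier should stand above that of an unstabilized ylide, but that the shift should stay orbitally allowed with a good leaving group on nitrogen. The forecaster argued that the two formal charges would cancel in the neutral amine, and that a weak carbon-nitrogen bond would give way to a strong carbon-carbon bond. It assumed that the alkene shift would cost only a little.

How high is the climb, then? What follows is electronic energy at ωB97M-V/def2-TZVP on geometries from B3LYP-D3(BJ)/def2-SVP in the gas phase, with each barrier counted from the minimum at the reactant end of the path, wherever nothing else is named. The calculation finds a barrier of 10.6 kcal/mol in electronic energy above the minimum at the reactant end of the path at ωB97M-V/def2-TZVP//B3LYP-D3(BJ)/def2-SVP in the gas phase. The blind forecast of 18.0 kcal/mol for the barrier in electronic energy above the minimum at the reactant end of the path at ωB97M-V/def2-TZVP//B3LYP-D3(BJ)/def2-SVP in the gas phase proved 7.4 kcal/mol too high.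

Does that number depend on the kind of energy you quote? Move away from the bare electronic energy one kind at a time. The first stop is a barrier of 9.5 kcal/mol in electronic energy with zero-point energy above the minimum at the reactant end of the path at ωB97M-V/def2-TZVP//B3LYP-D3(BJ)/def2-SVP in the gas phase. The enthalpy of activation is the heat content of the saddle point minus that of the reactant minimum, with zero-point and thermal motion counted in. You then reach a barrier of 9.3 kcal/mol in enthalpy above the minimum at the reactant end of the path at ωB97M-V/def2-TZVP//B3LYP-D3(BJ)/def2-SVP in the gas phase. The final stop is a barrier of 9.8 kcal/mol in free energy (low modes after Grimme, 1 M) above the minimum at the reactant end of the path at ωB97M-V/def2-TZVP//B3LYP-D3(BJ)/def2-SVP in the gas phase.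

What happens if you keep the structures and change the method? One set of structures, the saddle point and the minima on both sides as optimised at B3LYP-D3(BJ)/def2-SVP, gives a barrier in electronic energy above the minimum at the reactant end of the path in the gas phase of 3.8 kcal/mol at B3LYP-D3(BJ)/def2-SVP, 5.1 kcal/mol at B3LYP/6-31G(d), 9.7 kcal/mol at M06-2X/6-311+G(d,p), 8.8 kcal/mol at ωB97X-D/def2-SVP and 10.6 kcal/mol at ωB97M-V/def2-TZVP.

And the surroundings? Going from the gas phase to the SMD (solvation model based on density) continuum model of toluene at B3LYP-D3(BJ)/def2-SVP, in electronic energy, raises the barrier, counted from the minimum at the reactant end of the path, by 2.0 kcal/mol. For the second solvent, going from the gas phase to the SMD (solvation model based on density) continuum model of acetonitrile at B3LYP-D3(BJ)/def2-SVP, in electronic energy, raises the barrier, counted from the minimum at the reactant end of the path, by 4.0 kcal/mol.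

Where does the step lead? The path ends with a -35.8 kcal/mol reaction energy in electronic energy between the minima at the two ends of the path at ωB97M-V/def2-TZVP//B3LYP-D3(BJ)/def2-SVP in the gas phase. The blind forecast of -38.0 kcal/mol for the reaction energy in electronic energy between the minima at the two ends of the path at ωB97M-V/def2-TZVP//B3LYP-D3(BJ)/def2-SVP in the gas phase proved 2.2 kcal/mol too low.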